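Start with the reaction as drawn, and ask what the drawing alone can settle: `C/[N:5]=[CH:1]/[C:8]([N+](=O)[O-])=[CH:3]\[O:9][C:2](C)=O>>C[N:5](/[CH:1]=[C:8](/[N+](=O)[O-])[CH:3]=[O:9])[C:2](C)=O`. An acetyl group sits on O9 of the reactant and on N5 of the product, where N5 also carries a methyl group. The bond N5-C2 forms and O9-C2 breaks. As drawn, C1-C8 and C3-O9 each rise to a double bond, while N5-C1 and C8-C3 each drop to a single bond. O9 is joined to C3 and N5 to C1, and both C1 and C3 are joined to C8. That central carbon bears the nitro group here. The isobutyl member's reactant, `C/[N:5]=[CH:1]/[C:8](=[CH:3]\[O:9][C:2](C)=O)CC(C)C`, has an isobutyl group in its place. The varied group therefore stands on C8, two bonds from N5 and two bonds from O9, and on none of the atoms that gain or lose a bond.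

What could a group at that distance do to the acyl shift? The forecaster reasoned that the nitro group would pull electron density away from O9 through the C8-C3 double bond. It reasoned that the ester carbonyl at C2 would then be a stronger electrophile, because O9 would donate less into it. The forecaster argued that negative charge on O9 would spread out to the nitro oxygens and leave O9 a better leaving group. Against this, N5 should lose some nucleophilicity to the nitro group, and that loss should count for less. The forecaster concluded that the nitro member would have the lower barrier and guessed a size for the gap.

Energies are given in electronic energy at ωB97M-V/def2-TZVP//B3LYP-D3(BJ)/def2-SVP in the gas phase, unless something else is named, and a barrier is counted from the reactant at its lowest located minimum. Concerning the ranking of the two barriers, the blind forecast that the nitro member would have the lower barrier holds: the barrier in electronic energy above the reactant at its lowest located minimum at ωB97M-V/def2-TZVP//B3LYP-D3(BJ)/def2-SVP in the gas phase for the isobutyl member, 15.8 kcal/mol, is higher than that for the nitro member, 7.9 kcal/mol. The barrier in electronic energy above the reactant at its lowest located minimum at ωB97M-V/def2-TZVP//B3LYP-D3(BJ)/def2-SVP in the gas phase of the isobutyl member lies 7.9 kcal/mol above that of the nitro member. As for the size of that separation, the blind forecast of 4.0 kcal/mol for the gap by which the nitro member would lie below the other, both barriers taken in electronic energy above the reactant at its lowest located minimum at ωB97M-V/def2-TZVP//B3LYP-D3(BJ)/def2-SVP in the gas phase, came out 3.9 kcal/mol too small.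

The barriers leave the reacting atoms themselves still to be examined. What has to be known next is how N5, O9 and C2 stand at each transition state. By bond order is meant the Wiberg bond order in the IAO basis, by charge the IAO charge, at B3LYP-D3(BJ)/def2-SVP. The two members are about the same in the mean share of their change in bond order that the two forming and breaking bonds have made, the charge on N5, the charge on O9 and the charge on C2, all at the transition state. Where on its path does each transition state lie? The transition state is early in both members. How evenly do N5-C2 and O9-C2 change in each member? The synchronicity at the transition state of the isobutyl member, 0.85, is smaller than that at the transition state of the nitro member, 0.93. And where does each step end? The reaction energy in electronic energy between the separate, relaxed molecules of the two sides at ωB97M-V/def2-TZVP//B3LYP-D3(BJ)/def2-SVP in the gas phase for the nitro member, -11.0 kcal/mol, is lower than that for the isobutyl member, -2.8 kcal/mol. One question remains for a sceptic: how do the two barriers stand at the level used for the geometries? The barrier in electronic energy above the reactant at its lowest located minimum at B3LYP-D3(BJ)/def2-SVP in the gas phase for the isobutyl member, 13.4 kcal/mol, is higher than that for the nitro member, 5.0 kcal/mol.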